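`O=C1CC[N+:2](=[CH2:4])[N-:6]1.COC(=O)[CH:3]=[CH2:9]>>COC(=O)[C@@H:3]1[N:6]2C(=O)CC[N:2]2[CH2:4][CH2:9]1`

`O=C1CC[N+:2](=[CH2:4])[N-:6]1.O=C(C(F)(F)F)[CH:3]=[CH2:9]>>O=C1CC[N:2]2[CH2:4][CH2:9][C@H:3](C(=O)C(F)(F)F)[N:6]12`

The pair shown is made of two reactions of a single class: from left to right as drawn, a 1,3-dipolar cycloaddition of an azomethine imine to an alkene each time.

The single change between the two structures is the group on C3: the methoxycarbonyl member has a methoxycarbonyl group there, the trifluoroacetyl member a trifluoroacetyl group. Now for what goes in. The left-hand side of each reaction has two molecules. The first is identical in both members: a five-membered ring with two neighbouring nitrogens and a ring carbonyl. In it, N2 carries the positive charge and a double bond to the methylene carbon C4, while N6 carries the negative charge and is bonded to the ring carbonyl carbon. The second molecule is the alkene, with C9 as its methylene end and C3 as the carbon that bears the varied group.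

Now for what comes out. The right-hand side of each reaction is a single molecule, made of two five-membered rings that share the nitrogen-nitrogen bond. Two bonds form, C4-C9 and N6-C3. C4-N2 drops to a single bond, and so does C9-C3. The charges on N2 and N6 are gone.

On both sides, the varied group is bonded directly to C3, an atom whose bonds change, and it is attached through its own carbonyl carbon. The part that differs, a methoxy group in the one member and a trifluoromethyl group in the other, is bonded to that carbonyl carbon, two bonds away from C3.

Neither the kind of energy nor the level changes: each number is an electronic reaction energy at B3LYP-D3(BJ)/def2-SVP; the same structures, those optimised in the gas phase, are used in both media; a reaction energy is, for both members, the difference between the separate, relaxed molecules of the two sides, left-hand side subtracted from right-hand side; lower means further towards the negative; at 1.0 kcal/mol or less apart, two reaction energies are too close to call.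

In the gas phase, -41.8 kcal/mol is computed as the reaction energy of the methoxycarbonyl member, -41.3 kcal/mol as that of the trifluoroacetyl member, 0.5 kcal/mol from each other: no lower member is named.

For the reaction energy in a conductor-like polarizable continuum model of acetonitrile the calculation returns -34.8 kcal/mol for the methoxycarbonyl member and -33.7 kcal/mol for the trifluoroacetyl member; the methoxycarbonyl member's reaction energy is the lower of the two, by 1.1 kcal/mol.

The difference, the trifluoroacetyl member's reaction energy less the methoxycarbonyl member's, is what a formal exchange would cost or give: the trifluoroacetyl member's reaction forwards together with the methoxycarbonyl member's backwards.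

The shifts from the gas phase to the conductor-like model of acetonitrile are +7.0 kcal/mol (the methoxycarbonyl member) and +7.6 kcal/mol (the trifluoroacetyl member): the difference goes from +0.5 kcal/mol to +1.1 kcal/mol, a change of 0.6 kcal/mol.

Within the class (113 counted pairs from 146 reactions), by size, reaction energies shift by 4.2 kcal/mol in the median and differences change by 1.0 kcal/mol; eight in ten differences change by no more than 1.7 kcal/mol; a lower member is named in the gas phase in 82 pairs; in the conductor-like model of acetonitrile that member stays lower in 71, gives way in 1, and the call is too close in 10; this pair was itself counted.

If a further pair from the class is to be judged, the difference in the gas phase serves as the estimate in the conductor-like model of acetonitrile, to within 1.7 kcal/mol eight times out of ten; the lower member stays the lower in 71 of 82 pairs that can be ranked; for a single reaction energy the median shift is 4.2 kcal/mol, two times the difference's 1.0 kcal/mol or more; the 1.7 kcal/mol reflects how the differences scatter, not how accurate the continuum model is.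

For this pair the rule is off by 0.6 kcal/mol, a miss within the 1.7 kcal/mol that covers eight pairs in ten; no ranking can be given in the gas phase; in the conductor-like model of acetonitrile the methoxycarbonyl member is the lower.

How often such an estimate holds was counted on some computed cases of the class; for further cases it may hold less often.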